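`C[Si](C)(C)[C@@H:1]1[C:7](=O)[CH:9]=[C:8]1OC(F)(F)F`

The reactant is a ring of four carbons: C1, C7, C9 and C8. C1 is the saturated ring carbon and carries a trimethylsilyl group and a hydrogen. On one side of it stands C7, the carbonyl carbon, with its oxygen outside the ring; on the other side stands C8, which bears a trifluoromethoxy group. C9 carries one hydrogen and closes the ring between C7 and C8, and the ring double bond joins C9 to C8. The step as drawn is `C[Si](C)(C)[C@@H:1]1[C:7](=O)[CH:9]=[C:8]1OC(F)(F)F>>C[Si](C)(C)/[CH:1]=[C:8](/OC(F)(F)F)[CH:9]=[C:7]=O`. As drawn, from left to right, this step is an electrocyclic ring opening of a cyclobutenone to a vinylketene.

In the drawn product the ring is gone: C1 and C8 are joined by a double bond, C9 and C7 belong to a ketene unit with the oxygen on C7, and the trimethylsilyl and trifluoromethoxy groups stay on their carbons. Bond by bond, C7-C1 breaks, C8-C1 rises to a double bond, C9-C8 drops to a single bond and C7-C9 rises to a double bond. Of these four, C7-C1 alone is drawn as breaking; the other three change their order.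

From these structures one would expect all four changes to belong to a single concerted event with no intermediate. The forecaster reasoned that such an event should have one transition state and a path in one stage. The forecaster argued that the trimethylsilyl group would have to rotate inward during the opening, and that its three methyl groups should cost something as they swing toward the growing ketene arm. The silyl group should still tolerate this turn, since its silicon-carbon antibonding orbitals could accept density from the breaking bond. The forecaster thought the carbonyl group would make the breaking bond more polarizable and would lower the barrier. The trifluoromethoxy group should perturb the barrier only mildly. The forecaster concluded that the barrier should come out slightly raised by the inward rotation. The forecaster expected a central transition state, with the breaking bond partly stretched and the ketene unit not yet linear.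

For the energies along the path, barriers are counted from the minimum at the reactant end of the path; unless something else is named they are given in electronic energy, in the gas phase, at B3LYP-D3(BJ)/def2-SVP. For the changing bonds, bond orders are Wiberg bond orders in the IAO basis. The atoms to watch are C7 and C1, joined in the ring by the one bond drawn as breaking. At 2% of the stretch of the path in which the bonds change the electronic energy at B3LYP-D3(BJ)/def2-SVP in the gas phase is 7.2 kcal/mol above the minimum at the reactant end of the path, with C7-C1 at 1.64 Å (bond order 0.85).

Where on the stretch does the transition state lie? The transition state lies at 54% of the stretch of the path in which the bonds change. And how far apart are C7 and C1 there? At 54% of the stretch of the path in which the bonds change the electronic energy at B3LYP-D3(BJ)/def2-SVP in the gas phase is 19.7 kcal/mol above the minimum at the reactant end of the path, with C7-C1 at 2.15 Å (bond order 0.40). For the breaking bond itself, C7-C1 reaches half of its change at 47% of the stretch of the path in which the bonds change. The climb to this saddle point comes out as a barrier of 19.7 kcal/mol in electronic energy above the minimum at the reactant end of the path at B3LYP-D3(BJ)/def2-SVP in the gas phase. Beside it stands a barrier of 22.3 kcal/mol in electronic energy above the minimum at the reactant end of the path at ωB97M-V/def2-TZVP//B3LYP-D3(BJ)/def2-SVP in the gas phase. On the barrier, the blind forecast of 29.0 kcal/mol for the barrier in electronic energy above the minimum at the reactant end of the path at B3LYP-D3(BJ)/def2-SVP in the gas phase came out 9.3 kcal/mol too high. As for the place of the saddle point on the path, the blind forecast that the transition state would be central holds: judged by how far the bond changes have come, the transition state is central. The forecast that the path would run in one stage holds: the path runs in one stage.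

Past the saddle point the pair to look at is still C7 and C1. At 96% of the stretch of the path in which the bonds change the electronic energy at B3LYP-D3(BJ)/def2-SVP in the gas phase is 11.3 kcal/mol above the minimum at the reactant end of the path, with C7-C1 at 2.57 Å (bond order 0.10). The point at 96% of that stretch is not the path's end: its energy stands 10.9 kcal/mol above the minimum at the product end of the path. The calculation gives a reaction energy of 0.4 kcal/mol in electronic energy between the minima at the two ends of the path at B3LYP-D3(BJ)/def2-SVP in the gas phase.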